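Start with what the forecaster could see, and what it could not. It saw the two drawn structures, the list of bonds that change, and the question. It saw no energy, no length and no bond order. You are in the same position for a moment, so look at the reactant, `CN[CH:6]1[O:8][CH:9]1N`. It is a three-membered ring of C6, O8 and C9. C6 carries a methylamino group and the hydrogen H6. C9 carries a primary amino group. Now look at the product, `CN[C:6](=[O:8])[CH2:9]N`. The ring is gone, O8 sits on C6 alone, and the former H6 is bonded to C9. What has to change between these two pictures? C9-O8 breaks, C6-H6 breaks, C9-H6 forms, and C6-O8 rises to a double bond.

How did the forecaster get from there to a barrier? The forecaster reasoned that opening such a ring without any help would be costly. It thought that the amino group on C9 could feed its lone pair into the carbon that O8 leaves. It thought that the methylamino group on C6 would push electron density toward the migrating hydrogen and would support the growing carbonyl. The forecaster concluded that these two effects should bring the barrier down markedly from the unassisted case.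

And the geometry? The forecaster expected the ring bond between C9 and O8 to be largely broken at the saddle point. It reasoned that the hydrogen shift should be the easy part once the ring had opened, so the bond from C6 to H6 should be stretched only slightly. The forecaster expected a strongly energy-releasing step, with the opened ring and the new amide both paying in. The forecaster judged from that release, and from the hydrogen having hardly moved, that the transition state should be early.

The RGD1 data set reports no path followed from this saddle point at a DFT level; it assigned the saddle point to this reaction with a trained classifier. The saddle point and the energies are the set's: electronic energies at B3LYP-D3/TZVP in the gas phase, each side as the set optimised it. Ours, at B3LYP-D3(BJ)/def2-SVP on the set's geometries, are the bond orders (Wiberg, IAO basis) and the IAO charges.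

Take the ring bond as your opening question on the saddle point. How long is it there? The optimised structure has a C9-O8 distance of 2.43 Å at the transition state. On this stretch: the forecast of 2.20 Å for C9-O8 was 0.23 Å too short. Its Wiberg value fills in the picture, with a bond order of 0.19 for C9-O8.

Now the hydrogen. Where does H6 sit? The geometry shows a C6-H6 distance of 1.19 Å. The forecast of 1.18 Å for C6-H6 was 0.01 Å too short, which counts as a hit. Set the hydrogen's two contacts side by side: C6-H6 at the transition state, 1.19 Å, is shorter than C9-H6, 1.82 Å. For the carbonyl in the making, the analysis finds a bond order of 1.39 for C6-O8 at the transition state.

How far has each bond come, counted as a share of its own change? For the ring bond, C9-O8 has made 84% of its change in bond order. For the two bonds to hydrogen, C6-H6 has made 25% of its change in bond order, and C9-H6 has made 16% of its change in bond order. You can then read that at the transition state, C9-O8 is further along than C6-H6. Averaging is the next thing to ask for: on average the three forming and breaking bonds stand at 42% of their change in bond order at the transition state. As to where that places the saddle point: the blind forecast that the transition state would be early does not hold: the transition state is central.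

The energies remain. What does the step release? The calculation gives a reaction energy of -39.4 kcal/mol. The way back from the amide meets a reverse barrier of 65.8 kcal/mol above the product. And the forward climb, the quantity you were waiting for, comes out as a 26.4 kcal/mol barrier above the reactant. Concerning that height, the blind forecast of 40.0 kcal/mol for the barrier was 13.6 kcal/mol too high.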